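Bonds to be made and broken, by label, in `[CH3:8][OH:4].CCOC[CH:3]=[O:9]>>[CH2:8]=[O:4].CCOC[CH2:3][OH:9]`: H8-C3 and H4-O9 form, H8-C8 and O4-H4 break. The step drawn here, read from left to right, is an uncatalysed transfer of two hydrogens from an alcohol to a carbonyl group.

The alcohol is methanol, `[CH3:8][OH:4]`. Its carbon, C8, carries three hydrogens, and H8 is one of them; its oxygen, O4, carries H4 and is joined to C8 by a single bond. Both hydrogens that move start on this one molecule, on neighbouring atoms: H8 on carbon, H4 on oxygen. The carbonyl partner is ethoxyacetaldehyde, `CCOC[CH:3]=[O:9]`. C3 is the aldehyde carbon: it carries one hydrogen, a double bond to O9 and a methylene group. That methylene group is bound to the ether oxygen, and an ethyl group stands on the far side of that oxygen. The ether oxygen and the ethyl group carry no labels, and none of their bonds is among those that change. O9 carries no hydrogen as drawn. Neither reactant holds a ring or a formal charge.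

H8 goes from carbon to carbon, C8 to C3, and H4 goes from oxygen to oxygen, O4 to O9. In the same step C8-O4 rises to a double bond and C3-O9 drops to a single bond. New on the right are formaldehyde, `[CH2:8]=[O:4]`, in which C8 keeps its two other hydrogens and is doubly bonded to O4, and the alcohol `CCOC[CH2:3][OH:9]`, in which C3 now bears the former H8 beside its original hydrogen and O9 bears the former H4 as a hydroxyl group.

Counted from the separated molecules: electronic energies, gas phase, geometries from B3LYP-D3(BJ)/def2-SVP throughout. This step's barrier reads 20.5 kcal/mol at B3LYP-D3(BJ)/def2-SVP and 30.1 kcal/mol at ωB97M-V/def2-TZVP, a move by +9.6 kcal/mol. Of its class 123 steps are computed alike: for them that move has a median of +9.2 kcal/mol, and eight of ten lie between +8.6 kcal/mol and +10.0 kcal/mol: this step lies inside that span. The barrier at B3LYP-D3(BJ)/def2-SVP with the class's median added came within 0.8 kcal/mol of the barrier at ωB97M-V/def2-TZVP in eight of ten or more of these steps: allow for as much on a next step of the class. For this step too the sum came within the allowance: 29.7 kcal/mol, 0.4 kcal/mol from its barrier at ωB97M-V/def2-TZVP; taken as it is, the barrier at B3LYP-D3(BJ)/def2-SVP misses that at ωB97M-V/def2-TZVP by 9.6 kcal/mol; this step is one of the 123 steps counted.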